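Start with what hangs on the carbons that react. The diene `[CH2:2]=[CH:8]/[CH:7]=[CH:4]/C` is a chain of four carbons running C4, C7, C8, C2, with a methyl group on C4 and a bare methylene end at C2. Its partner `[CH2:5]=[C:6]1CC(=O)OC1=O` is a five-membered anhydride ring carrying an exocyclic double bond, C5-C6. C5 is a bare methylene end. C6 is a ring carbon, with one anhydride carbonyl on one side and a ring methylene on the other. In every product C6 has four carbon neighbours.

Two new carbon-carbon bonds form and a new six-membered ring closes. C8-C7 rises to a double bond, while C2-C8, C7-C4 and C5-C6 each drop to a single bond. The fork lies in which end meets which. On the ortho paths C2-C5 and C4-C6 form, and the methyl-bearing carbon ends up bonded to C6. On the meta paths C2-C6 and C4-C5 form. Each pairing goes by two names, exo and endo, and in all four the reacting atoms form a ring of six atoms at the transition state. With labels on the reacting atoms, the exo ortho case is `C/[CH:4]=[CH:7]/[CH:8]=[CH2:2].O=C1C[C:6](=[CH2:5])C(=O)O1>>C[C@@H:4]1[CH:7]=[CH:8][CH2:2][CH2:5][C@:6]12CC(=O)OC2=O`. The exo ortho path leads to `C[C@@H]1C=CCC[C@]12CC(=O)OC2=O`, the exo meta path to `C[C@H]1C=CC[C@@]2(CC(=O)OC2=O)C1`, the endo meta path to `C[C@H]1C=CC[C@]2(CC(=O)OC2=O)C1` and the endo ortho path to `C[C@H]1C=CCC[C@]12CC(=O)OC2=O`.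

The forecaster reasoned that C2 would carry the larger share of the reacting orbital. It reasoned that the anhydride carbonyl would polarize the double bond and make C5 its more electrophilic end. The forecaster expected that C2 would bond to C5 as the first contact, and that C4 would then close onto C6. The forecaster argued that the bond to C6 would form late, and that the methyl group on C4 would therefore matter little there. The forecaster expected that both ortho paths would have barriers below both meta paths. The forecaster thought that an endo arrangement would gain stabilizing contact between the carbonyl and the diene. It expected that each endo path would have a barrier just below its exo partner.

Barriers are counted from the separated molecules; unless something else is named they are given in electronic energy, in the gas phase, at ωB97M-V/def2-TZVP//B3LYP-D3(BJ)/def2-SVP. The blind forecast that the barriers would rise in the order the endo ortho path, the exo ortho path, the endo meta path and the exo meta path holds as far as the calculation tells them apart: in rising order of the barrier in electronic energy above the separated molecules at ωB97M-V/def2-TZVP//B3LYP-D3(BJ)/def2-SVP in the gas phase: the exo ortho path, 14.9 kcal/mol, and the endo ortho path, 15.0 kcal/mol, about the same; the exo meta path, 16.3 kcal/mol, and the endo meta path, 16.6 kcal/mol, about the same.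

Take the two ortho paths next, which make the same bonds and differ in name. The barrier in electronic energy above the separated molecules at ωB97M-V/def2-TZVP//B3LYP-D3(BJ)/def2-SVP in the gas phase of the exo ortho path and that of the endo ortho path lie 0.1 kcal/mol apart, which counts as about the same. The exo ortho path and the endo ortho path lie too close to name a winner. Keeping the exo name and changing the pairing, the barrier in electronic energy above the separated molecules at ωB97M-V/def2-TZVP//B3LYP-D3(BJ)/def2-SVP in the gas phase of the exo ortho path lies 1.4 kcal/mol below that of the exo meta path. The whole series spans a range of 1.7 kcal/mol between the lowest and the highest value of the barrier in electronic energy above the separated molecules at ωB97M-V/def2-TZVP//B3LYP-D3(BJ)/def2-SVP in the gas phase in the series.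

Now the transition states themselves. Charges are IAO charges and bond orders are Wiberg bond orders in the IAO basis, at B3LYP-D3(BJ)/def2-SVP. The transition state is early in all four paths. For the ortho pairing, the two forming bonds have made 35% of their change in bond order on average at the transition state of the exo ortho path, and the two forming bonds have made 34% of their change in bond order on average at the transition state of the endo ortho path. For the meta pairing, the two forming bonds have made 36% of their change in bond order on average at the transition state of the exo meta path, and the two forming bonds have made 35% of their change in bond order on average at the transition state of the endo meta path.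

Which of the two new bonds has come further in each case? At the transition state of the exo ortho path, C2-C5 is further along than C4-C6, and C2-C5 is further along than C4-C6 at the transition state of the endo ortho path. Among the meta paths, at the transition state of the exo meta path, C4-C5 is further along than C2-C6, and at the transition state of the endo meta path, C2-C6 is less advanced than C4-C5. On how evenly the two bonds are made, in rising order of the synchronicity at the transition state: the endo ortho path, 0.61, and the exo ortho path, 0.61, about the same; the endo meta path, 0.75, and the exo meta path, 0.77, about the same.

Where does the charge sit on the two carbons of the old double bond? The optimised structures have -0.23 e on C5 at the transition state of the exo ortho path and -0.09 e on C6. Beside these stand -0.25 e on C5 at the transition state of the exo meta path and -0.07 e on C6.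

The last question concerns the products. In rising order of the reaction energy in electronic energy between the separate, relaxed molecules of the two sides at ωB97M-V/def2-TZVP//B3LYP-D3(BJ)/def2-SVP in the gas phase: the exo ortho path, -46.6 kcal/mol, and the endo meta path, -46.5 kcal/mol, about the same; the exo meta path, -45.0 kcal/mol, and the endo ortho path, -44.9 kcal/mol, about the same.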